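Here is the problem we put on the board. Take `[H]/N=[C:9](\C)[CH:5](C)[C:6]#[CH:1].[H][H]>>[H]/N=[CH:9]\C.C[CH:5]=[C:6]=[CH2:1]`: dihydrogen meets an imine that carries a propargylic carbon next to the imine carbon, and the products are a smaller imine and an allene. How high is the barrier, and of C9-Ha and C9-C5, which is further along at the transition state? The convention for the answer is this: the level is B3LYP-D3/TZVP in the gas phase and the energies are given in electronic energy, unless something else is named; a barrier is counted from the separate reactants, each as the data set optimised it on its own. The energies are the RGD1 data set's own, at B3LYP-D3/TZVP; the set assigned the saddle point to this reaction with a trained classifier and reports no path followed from it at a DFT level; bond orders and charges are ours, at B3LYP-D3(BJ)/def2-SVP on the data set's geometries.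

We read the structures as drawn. In the reactant `[H]/N=[C:9](\C)[CH:5](C)[C:6]#[CH:1]`, C9 is the imine carbon, bonded to a methyl group and to C5. C5 bears a methyl group and the alkyne carbon C6, and C6 is triply bonded to the terminal carbon C1. The partner is `[H][H]`. In the products, C9 holds Ha where C5 used to be, and C1 holds Hb. So we count the changes: C9-Ha forms, C1-Hb forms, Ha-Hb breaks, C9-C5 breaks. Within the carbon chain, C1-C6 drops to a double bond and C5-C6 rises to a double bond, which gives the allene `C=C=CC` beside `[H]/N=C\C`.

What kind of transition state carries all this? We trace the reacting atoms: C9, Ha, Hb, C1, C6, C5 and back to C9. That is a ring of six atoms.

Now the open questions. What do the distances in that ring look like? The calculation gives C9-Ha at 1.37 Å and C1-Hb at 1.42 Å and Ha-Hb at 0.99 Å and C9-C5 at 1.76 Å at the transition state.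

How far has each bond come? Before we talk of that, a word on terms: by bond order is meant the Wiberg bond order in the IAO basis, by charge the IAO charge, at B3LYP-D3(BJ)/def2-SVP on the data set's geometries. For the two bonds at C9 that the problem asks about, the calculation gives C9-Ha with a bond order of 0.47 at the transition state and C9-C5 with a bond order of 0.69. Expressed as shares: C9-Ha stands at 51% of its change in bond order, and C9-C5 stands at 27% of its change in bond order. On the comparison we were asked for, at the transition state, C9-C5 is less advanced than C9-Ha. For the other two bonds, C1-Hb stands at 44% of its change in bond order at the transition state, and Ha-Hb stands at 60% of its change in bond order.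

What has the carbon chain done at the saddle point? The calculation gives C1-C6 with a bond order of 2.41 and C5-C6 with a bond order of 1.24.

Where does the saddle point stand overall? The calculation's verdict is that the transition state is central.

How high is the climb? The calculation gives a 57.9 kcal/mol barrier in electronic energy at B3LYP-D3/TZVP in the gas phase (above the separate reactants, each as the data set optimised it on its own). And the balance between the two sides? It comes out as a reaction energy of -15.1 kcal/mol in electronic energy at B3LYP-D3/TZVP in the gas phase (between the molecules of the two sides, each as the data set optimised it on its own). For the way back the calculation gives a reverse barrier of 73.1 kcal/mol in electronic energy at B3LYP-D3/TZVP in the gas phase (above the separate products, each as the data set optimised it on its own).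

In short: a barrier of 57.9 kcal/mol in electronic energy at B3LYP-D3/TZVP in the gas phase (above the separate reactants, each as the data set optimised it on its own); C9-Ha further along than C9-C5 at the transition state. A second calculation, at the more reliable ωB97M-V/def2-TZVP//B3LYP-D3(BJ)/def2-SVP and with each molecule at its lowest located minimum, gives this step a forward barrier of 65.2 kcal/mol.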